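Question: for the addition of `CN(C)C` across the carbon-nitrogen double bond of `C/N=C\N`, describe the path from reactants to product, locate the transition state, say in what sequence the bonds change, and give the barrier.

Answer. At the reactant end there are two separate molecules. The amidine `C/[N:6]=[CH:4]\N` has a double bond between C4 and N6; C4 also carries an amino group and one hydrogen, and N6 carries a methyl group. The amine `C[N:9](C)[CH3:5]` has three methyl groups on N9, and C5 is the carbon of one of them. The product is `C[N:6]([CH:4](N)[N:9](C)C)[CH3:5]`. Comparing the drawings shows what has to happen. N9-C4 forms, so the amine nitrogen becomes attached to the amidine carbon. C5-N6 forms, so the methyl group ends on the former imine nitrogen. C5-N9 breaks, which releases that methyl group from the amine. C4-N6 drops to a single bond. The reacting atoms C4, N6, C5 and N9 form a ring of four atoms at the transition state.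

Three things are open. Do the bonds change in one sweep or one by one, and in which sequence? Where on the path is the transition state? How high is the barrier?

Two conventions are needed to follow the path. For the energies, barriers are counted from the complex of the two partners; unless something else is named they are given in electronic energy, in the gas phase, at B3LYP-D3(BJ)/def2-SVP. For the electronic quantities, charges are IAO charges and bond orders are Wiberg bond orders in the IAO basis.

The place to look at the start of the stretch is the contact between the amine nitrogen and the amidine carbon, set against the methyl group that is still on the amine: at 1% of the stretch of the path in which the bonds change the electronic energy at B3LYP-D3(BJ)/def2-SVP in the gas phase is 21.8 kcal/mol above the complex of the two partners, with N9-C4 at 2.19 Å (bond order 0.15), C5-N6 at 2.90 Å (0.00), C5-N9 at 1.44 Å (1.02).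

What to watch next is the methyl carbon C5, which sits between its old nitrogen and its new one, and how the two distances and bond orders to it stand once the summit has been passed. In the calculation, at 75% of that stretch the energy is 78.2 kcal/mol, with N9-C4 at 1.48 Å (bond order 0.92), C5-N6 at 2.17 Å (0.55), C5-N9 at 2.13 Å (0.32).

On the question of sequence, the computed bond orders show that along the path N9-C4 changes before C5-N9, and along the path C5-N6 lags behind N9-C4. As for the manner of the change, along the path the bonds change in one stage.

On the question of location, the transition state comes at 68% of the stretch of the path in which the bonds change, and judged by how far the bond changes have come, the transition state is late.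

What remains is the height of the summit. The optimised saddle point has a barrier in electronic energy above the complex of the two partners at B3LYP-D3(BJ)/def2-SVP in the gas phase that comes to 79.9 kcal/mol. A single-point energy on the same geometries yields a barrier in electronic energy above the complex of the two partners at ωB97M-V/def2-TZVP//B3LYP-D3(BJ)/def2-SVP in the gas phase that comes to 83.8 kcal/mol.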